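`COC(=O)O[CH:6]=[CH2:4].Clc1ccc([C:5](=[O:2])[O:10][OH:1])cc1>>COC(=O)O[C@H:6]1[CH2:4][O:1]1.Clc1ccc([C:5]([OH:2])=[O:10])cc1`

`COC(=O)O[CH:6]=[CH2:4].CC(C)[C:5](=[O:2])[O:10][OH:1]>>COC(=O)O[C@H:6]1[CH2:4][O:1]1.CC(C)[C:5]([OH:2])=[O:10]`

Taken from left to right as drawn, the one reaction is an epoxidation of an alkene by a peracid (the Prilezhaev reaction) and so is the other.

Both reactions have the same alkene on the left-hand side, methyl vinyl carbonate `COC(=O)O[CH:6]=[CH2:4]`, and the same epoxide on the right-hand side, `COC(=O)O[C@H:6]1[CH2:4][O:1]1`. The other molecule on the left is a peracid: `Clc1ccc([C:5](=[O:2])[O:10][OH:1])cc1` in the 4-chlorophenyl member and `CC(C)[C:5](=[O:2])[O:10][OH:1]` in the isopropyl member. The other molecule on the right is the corresponding carboxylic acid: `Clc1ccc([C:5]([OH:2])=[O:10])cc1` in the 4-chlorophenyl member and `CC(C)[C:5]([OH:2])=[O:10]` in the isopropyl member. In both members the right-hand side has three bonds that the left-hand side lacks: C4-O1 and C6-O1, which close a three-membered ring of C4, C6 and O1, and H1-O2. Two bonds are gone: O1-H1 and O1-O10. C4-C6, drawn double on the left, drops to a single bond in the ring. C5-O2 drops to a single bond, and O10-C5 rises to a double bond. The one group that is changed stands on C5: a 4-chlorophenyl group in one member, an isopropyl group in the other. On the left-hand side it sits on the peracid carbon C5, an atom whose bonds to O2 and O10 change, and next to neither O1 nor the alkene. On the right-hand side it sits on C5 of the carboxylic acid, in the molecule that does not hold the epoxide ring. The chlorine of the 4-chlorophenyl group is further off, para to the ring carbon bonded to C5.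

For both members the reaction energy is taken between the separate, relaxed molecules of the two sides, right-hand side less left-hand side; structures are not part of the comparison: reactants and products are the gas-phase ones in both media; reaction energies are ranked with their signs, the more negative being the lower, and not ranked at 1.0 kcal/mol or less apart; neither the kind of energy nor the level changes: each number is an electronic reaction energy at B3LYP-D3(BJ)/def2-SVP. For the reaction energy in the gas phase the calculation returns -49.1 kcal/mol for the 4-chlorophenyl member and -48.0 kcal/mol for the isopropyl member; the difference comes to 1.1 kcal/mol, and the lower value belongs to the 4-chlorophenyl member. The reaction energies in a conductor-like polarizable continuum model of acetonitrile are -52.2 kcal/mol (the 4-chlorophenyl member) and -50.8 kcal/mol (the isopropyl member): the 4-chlorophenyl member is lower in reaction energy by 1.4 kcal/mol. The isopropyl member's reaction energy less the 4-chlorophenyl member's equals the energy of an exchange on paper, in which the isopropyl member's reaction runs forwards and the 4-chlorophenyl member's backwards. Putting the conductor-like model of acetonitrile in place of the gas phase shifts the 4-chlorophenyl member's reaction energy by -3.1 kcal/mol and the isopropyl member's by -2.8 kcal/mol; that takes the difference from +1.1 kcal/mol to +1.4 kcal/mol: a change of 0.3 kcal/mol. Within the class (570 counted pairs from 412 reactions), the median sizes are 2.7 kcal/mol for the shift of a reaction energy and 0.3 kcal/mol for the change of a difference; in eight pairs out of ten the change stays at 0.8 kcal/mol or less; of 314 pairs with a lower member in the gas phase, that member is still the lower in the conductor-like model of acetonitrile in 288, the other one in none, and the call is too close in 26; this pair is part of that count. Looking ahead to the next pair of this class, no correction is applied: the difference in the gas phase is taken over in the conductor-like model of acetonitrile, and eight times out of ten that misses by 0.8 kcal/mol or less; in 288 of the 314 ranked pairs the lower member stays the same; for a single reaction energy the median shift is 2.7 kcal/mol, two times the difference's 0.3 kcal/mol or more; whether the continuum model is right in itself, these counts do not say. This pair's own difference changes by 0.3 kcal/mol between the two settings, within the rule's 0.8 kcal/mol; and the 4-chlorophenyl member keeps the lower reaction energy from the gas phase to the conductor-like model of acetonitrile.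

How often such an estimate holds was counted on some computed cases of the class; for further cases it may hold less often.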